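Question: what happens at the named atoms in the step `C[C@@H:6]1OC[O:1][CH2:8]1>>C[CH2:6]OC[O+:1]=[CH-:8]`, and how is its barrier corrected? This step is classed by the bonds that change in it: a carbon-hydrogen bond forms, a carbon-carbon bond breaks, a carbon-hydrogen bond breaks and a carbon-oxygen single bond becomes a double bond; the other members are steps that start from one molecule, taken from two public data sets and computed anew, that share this pattern. In the steps of one class the same bonds change and the same ones share an atom; the members have at most 10 non-hydrogen atoms.

In the reactant, C6 bears the methyl group and one hydrogen, and its ring neighbours are C8 and an unlabelled oxygen. C8 is a ring methylene carbon that carries H8 and another hydrogen, and its ring neighbours are C6 and O1. O1 is also joined to the remaining ring carbon, a methylene group between the two oxygens, which completes a five-membered ring of three carbons and two oxygens. In the step, C6-C8 breaks, which opens the ring. C8-H8 breaks and C6-H8 forms. C8-O1 rises to a double bond. At the saddle point, three of the four named atoms form a ring and the other lies outside it. The product is an open chain: C6 now bears two hydrogens and belongs to an ethyl group on the unlabelled oxygen, O1 carries a formal positive charge, and C8 is a terminal carbon with one hydrogen and a formal negative charge.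

The two barriers are taken from the minimum at the reactant end of the path; one level serves throughout, B3LYP-D3(BJ)/def2-SVP in the gas phase, for geometries and harmonic frequencies too; in this class one molecule passes through the saddle point. No vibration is ever at rest; what all of them keep at absolute zero is the zero-point energy, and its change enters the barrier. -4.3 kcal/mol: that is the correction of this step, whose barrier is 80.4 kcal/mol in electronic energy and 76.1 kcal/mol with zero-point energy. 199 steps of the class are counted: their median correction is -4.3 kcal/mol, and four of five run from -5.3 kcal/mol to -3.2 kcal/mol; this step's correction lies inside that range. Taking 4.3 kcal/mol off the electronic barrier of each of these steps gave the one with zero-point energy to within 1.1 kcal/mol in at least four cases in five: the margin to keep. For this step the median correction gives 76.1 kcal/mol, the computed barrier 76.1 kcal/mol: a gap of 0.0 kcal/mol, inside the margin.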